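`CC[C:6]#[N+:4][O-:2].COC(=O)[C:7]#[C:8]C(F)(F)F`

The ring of reacting atoms at the saddle point has five members: C6, N4, O2, C7 and C8. The reaction as drawn brings them in from two molecules: `CC[C:6]#[N+:4][O-:2].COC(=O)[C:7]#[C:8]C(F)(F)F>>CC[c:6]1[n:4][o:2][c:7](C(=O)OC)[c:8]1C(F)(F)F`

As drawn, from left to right, this step is a 1,3-dipolar cycloaddition of a nitrile oxide to an alkyne.

What does the nitrile oxide contribute to that ring? `CC[C:6]#[N+:4][O-:2]` contributes three atoms in a row: C6, N4 and O2. C6 carries an ethyl group and is joined by a triple bond to N4. N4 bears the formal positive charge. O2 is bonded to N4 alone and bears the formal negative charge. N4 and O2 have no substituent of their own.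

What does the alkyne contribute? `COC(=O)[C:7]#[C:8]C(F)(F)F` contributes the two carbons of its triple bond, C7 and C8. C7 carries the ester group, a methyl ester joined through its carbonyl carbon. C8 carries the trifluoromethyl group. Each of these two carbons has one substituent and no hydrogen.

Which bonds change? Two bonds form, both between the two molecules. C6-C8 joins the carbon of the nitrile oxide to the carbon bearing the trifluoromethyl group. O2-C7 joins the oxygen to the carbon bearing the ester group. Read in the form of the product with localised double bonds, C6-N4 drops to a double bond, and C8-C7 drops to a double bond. N4-O2 is drawn as a single bond on both sides of the arrow.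

What is new in the product? `CC[c:6]1[n:4][o:2][c:7](C(=O)OC)[c:8]1C(F)(F)F` holds one new ring of five atoms, closed by the two new bonds. C6, C7 and C8 each keep the group they came with, while N4 and O2 bear no substituent and no formal charge.

B3LYP-D3(BJ)/def2-SVP, gas phase, for energies, geometries and harmonic frequencies alike; in this class two molecules meet at the saddle point, and both barriers count from the separated molecules. Added here is the change in zero-point energy, the energy that a molecule's vibrations keep even at absolute zero. This reaction's barrier: 3.4 kcal/mol in electronic energy, 4.0 kcal/mol with zero-point energy; the correction is +0.6 kcal/mol. Four in five of 118 counted reactions of the class show a correction from +0.3 kcal/mol to +1.0 kcal/mol, median +0.6 kcal/mol. For a further reaction of the class: its electronic barrier plus 0.6 kcal/mol, margin 0.4 kcal/mol: enough in at least four of five counted reactions. 3.4 kcal/mol plus 0.6 kcal/mol makes 4.0 kcal/mol; computed: 4.0 kcal/mol; the gap, 0.0 kcal/mol, lies inside the margin.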